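`C/[N:4]=[C:2](C)/[C:3](C)=[CH:1]/O`

Four atoms carry everything I have to follow: C1, C3, C2 and N4. At the saddle point these reacting atoms form a ring of four. I begin from the open chain, `C/[N:4]=[C:2](C)/[C:3](C)=[CH:1]/O`. N4 bears a methyl group and is drawn with a double bond to C2. C2 has a methyl group and a single bond to C3. C3 has its own methyl group and a double bond to C1. C1 carries the hydroxyl group and one hydrogen. I fix that picture and move on.

The two ends of the chain are C1 and N4. They are not bonded in the reactant. In the product, `C[N:4]1[C:2](C)=[C:3](C)[CH:1]1O`, they are. So C1-N4 forms. Then I go round. C3-C1 drops to a single bond. C2-C3 rises to a double bond. C2-N4 drops to a single bond. One new bond, three bonds that shift. Nothing breaks. The hydroxyl group stays on C1, and each methyl group stays where it was. That is the whole step: `C/[N:4]=[C:2](C)/[C:3](C)=[CH:1]/O>>C[N:4]1[C:2](C)=[C:3](C)[CH:1]1O`.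

Now I need a height. Before that, the convention: what follows is electronic energy at B3LYP-D3(BJ)/def2-SVP in the gas phase wherever nothing else is named, with each barrier counted from the minimum at the reactant end of the path. The saddle point and both minima were optimised at B3LYP-D3(BJ)/def2-SVP. Every other level is a single point on those geometries.

My questions are these. How high is the barrier at the geometry's own level? What does each of the other three levels make of it? How much does the number move, and which way?

Barriers to begin with. The calculation gives the following set: with the saddle point and the minima on both sides kept as optimised at B3LYP-D3(BJ)/def2-SVP, the barrier in electronic energy above the minimum at the reactant end of the path in the gas phase comes to 32.3 kcal/mol at B3LYP-D3(BJ)/def2-SVP, 31.9 kcal/mol at B3LYP/def2-SVP, 34.4 kcal/mol at M06-2X/def2-TZVP and 32.8 kcal/mol at ωB97M-V/def2-TZVP.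

Next the reaction energies, in the same order of levels. For the geometry's own level the calculation gives a reaction energy in electronic energy between the minima at the two ends of the path at B3LYP-D3(BJ)/def2-SVP in the gas phase that comes to 12.0 kcal/mol. Next comes a reaction energy in electronic energy between the minima at the two ends of the path at B3LYP/def2-SVP//B3LYP-D3(BJ)/def2-SVP in the gas phase that comes to 11.3 kcal/mol. The third level yields a reaction energy in electronic energy between the minima at the two ends of the path at M06-2X/def2-TZVP//B3LYP-D3(BJ)/def2-SVP in the gas phase that comes to 9.8 kcal/mol. The fourth yields a reaction energy in electronic energy between the minima at the two ends of the path at ωB97M-V/def2-TZVP//B3LYP-D3(BJ)/def2-SVP in the gas phase that comes to 8.9 kcal/mol.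

Now the shifts of the barrier, one level at a time. Going from B3LYP-D3(BJ)/def2-SVP to B3LYP/def2-SVP//B3LYP-D3(BJ)/def2-SVP, in electronic energy in the gas phase, moves the barrier, counted from the minimum at the reactant end of the path, by 0.4 kcal/mol, which counts as about the same. Going from B3LYP-D3(BJ)/def2-SVP to M06-2X/def2-TZVP//B3LYP-D3(BJ)/def2-SVP, in electronic energy in the gas phase, raises the barrier, counted from the minimum at the reactant end of the path, by 2.2 kcal/mol. Going from B3LYP-D3(BJ)/def2-SVP to ωB97M-V/def2-TZVP//B3LYP-D3(BJ)/def2-SVP, in electronic energy in the gas phase, moves the barrier, counted from the minimum at the reactant end of the path, by 0.6 kcal/mol, which counts as about the same.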